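`C[N:4]1[C:3](=[O:2])[C:5](=[O:7])[CH:9]=[C:10]1c1ccc(F)cc1`

The bonds that have to break are N4-C3 and C3-C5, in the step drawn as `C[N:4]1[C:3](=[O:2])[C:5](=[O:7])[CH:9]=[C:10]1c1ccc(F)cc1>>C/[N:4]=[C:10](\c1ccc(F)cc1)[CH:9]=[C:5]=[O:7].[C-:3]#[O+:2]`. As drawn, from left to right, this step is a loss of carbon monoxide from a pyrrole-2,3-dione to an imidoylketene. The left side holds one molecule, `C[N:4]1[C:3](=[O:2])[C:5](=[O:7])[CH:9]=[C:10]1c1ccc(F)cc1`, a five-membered ring built from N4, C3, C5, C9 and C10. C3 and C5 are neighbours in that ring, and each carries a doubly bonded oxygen: O2 on C3 and O7 on C5. N4 carries a methyl group and is bonded to both C3 and C10. C9 carries one hydrogen, C10 carries a para-fluorophenyl group, and these two carbons share the ring's carbon-carbon double bond. The right side holds two molecules. One is `[C-:3]#[O+:2]`, carbon monoxide, made up of C3 and O2, with a triple bond between them and formal charges of minus on C3 and plus on O2. The other is `C/[N:4]=[C:10](/[CH:9]=[C:5]=[O:7])c1ccc(F)cc1`, an open chain that runs from N4 through C10 and C9 to C5 and O7. No two atoms that are apart on the left are joined on the right, and the product side has no new bond between previously unbonded atoms. N4-C10 rises to a double bond, C9-C10 drops to a single bond, and C5-C9 rises to a double bond. In the chain, N4 is bonded to the methyl carbon and to C10, and C5 has two double bonds, one to C9 and one to O7. C3-O2 is drawn double on the left and triple on the right. Each reaction energy is taken between the separate, relaxed molecules of the two sides; the two levels differ in how the energy is computed, not in the structures: the geometries are those of B3LYP-D3(BJ)/def2-SVP; the comparison is of electronic energies in the gas phase. This step's reaction energy is 42.1 kcal/mol at B3LYP-D3(BJ)/def2-SVP and 33.2 kcal/mol at B3LYP-D3(BJ)/def2-TZVP; the shift is -8.9 kcal/mol. For this class (226 counted steps), the same change of level shifts the reaction energy by -9.1 kcal/mol in the median, by -9.6 kcal/mol to -8.5 kcal/mol in eight of ten; this step is among those counted and lies inside that span. For a further step in this class, its reaction energy at B3LYP-D3(BJ)/def2-SVP less 9.1 kcal/mol stands for the one at B3LYP-D3(BJ)/def2-TZVP, give or take 0.6 kcal/mol, as far as that span reaches from the median; what the margin covers is the shift's spread among the counted steps, not the error of either level. On this step: 42.1 kcal/mol less 9.1 kcal/mol gives 33.0 kcal/mol; the value computed at B3LYP-D3(BJ)/def2-TZVP is 33.2 kcal/mol; the two values lie 0.2 kcal/mol apart, inside the margin.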